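`Cl[C:1]1=[CH:2][CH2:7][C:5](=[O:9])[CH2:6]1>>[O+:9]#[C-:5].Cl[C:1]([CH:2]=[CH2:7])=[CH2:6]`

`Fc1ccccc1[C:1]1=[CH:2][CH2:7][C:5](=[O:9])[CH2:6]1>>[O+:9]#[C-:5].Fc1ccccc1[C:1]([CH:2]=[CH2:7])=[CH2:6]`

Each of the two reactions drawn here, read from left to right, is a cheletropic loss of carbon monoxide from a cyclic ketone to a diene.

The single change between the two structures is the group on C1: a chlorine atom in the chloro member, and in the 2-fluorophenyl member a phenyl ring with its fluorine on the ring carbon next to the one attached to C1. Each reactant is a five-membered cyclic ketone with one carbon-carbon double bond in the ring. The ring runs from C1 through C2, C7, C5 and C6 back to C1; C2-C1 is the ring double bond, and the carbonyl carbon C5 bears O9. In both members two bonds break, C7-C5 and C6-C5, and no new bond forms between separate atoms. C5 departs with O9, and C5-O9 rises to a triple bond. C7-C2 and C1-C6 each rise to a double bond, while C2-C1 drops to a single bond. The changed group sits on C1, an atom directly bonded to C6, which is one end of the breaking bond C6-C5. The products are carbon monoxide, built from C5 and O9, and an open-chain diene with the carbon chain C6, C1, C2, C7, which carries the group on the inner carbon C1.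

Both media use one set of geometries, optimised in the gas phase; a barrier means, for both members, the height above the reactant at its lowest located minimum; the kind of energy and the level stay the same throughout: electronic energy, at B3LYP-D3(BJ)/def2-SVP; gaps of 1.0 kcal/mol or less are left uncalled. In the gas phase the calculation gives 53.4 kcal/mol for the chloro member and 55.6 kcal/mol for the 2-fluorophenyl member: the two lie 2.2 kcal/mol apart, and the chloro member has the lower barrier. In a conductor-like polarizable continuum model of toluene the barrier is 54.5 kcal/mol for the chloro member and 56.7 kcal/mol for the 2-fluorophenyl member; the chloro member's is the lower by 2.2 kcal/mol. The barriers move by +1.1 kcal/mol for the chloro member and by +1.1 kcal/mol for the 2-fluorophenyl member between the gas phase and the conductor-like model of toluene; the gap, the 2-fluorophenyl member's barrier less the chloro member's, stays at +2.2 kcal/mol: unchanged to the tenth. Taking the counted pairs of the class together, 320 pairs of 264 reactions, by size, the median move is 1.1 kcal/mol for a barrier and 0.1 kcal/mol for a gap, and eight gaps of ten move by 0.3 kcal/mol or less; taken over the 131 pairs whose gap is called in the gas phase: the same order in the conductor-like model of toluene in 122, the other order in none, too close to call in 9; this pair is one of those counted. Where a further pair of the class comes in, the gap in the gas phase stands for the gap in the conductor-like model of toluene, give or take 0.3 kcal/mol in eight cases of ten; against a gap's 0.1 kcal/mol, a barrier's own median move is 1.1 kcal/mol: twice as much or more; these numbers are on the change of medium alone, not on how true the continuum model is. With 0.0 kcal/mol, the move of this pair's gap lies within the allowance of 0.3 kcal/mol; the chloro member has the lower barrier in the gas phase and in the conductor-like model of toluene alike: the order holds.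

How often such an estimate holds was counted on some computed cases of the class; for further cases it may hold less often.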